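Both paths start from the same two molecules and build the same kind of ring. One partner is `C[C:1]#[N+:5][CH2-:6]`, a chain of three atoms: C1 carries a methyl group and is triply bonded to N5, which bears a formal positive charge, and N5 is joined to the methylene carbon C6, which bears a formal negative charge. The other partner is the terminal alkyne `c1ccc([C:7]#[CH:4])nc1`, in which C7 carries a pyridine ring and C4 carries hydrogen. On either path, C1 and C6, the two ends of the chain, each bond to one alkyne carbon, and two bonds form. Each product is a five-membered ring holding one nitrogen, with the methyl group and the pyridine ring as its substituents.

The two alkyne carbons are different, and there the paths fork. On the path of the substituted carbon at unsubstituted carbon, drawn as `C[C:1]#[N+:5][CH2-:6].c1ccc([C:7]#[CH:4])nc1>>C[C:1]1=[N:5][CH2:6][C:7](c2ccccn2)=[CH:4]1`, C1-C4 forms and C6-C7 forms. This gives `C[C:1]1=[N:5][CH2:6][C:7](c2ccccn2)=[CH:4]1`, with the pyridine-bearing carbon bonded to the methylene carbon C6. On the path of the substituted carbon at substituted carbon, drawn as `C[C:1]#[N+:5][CH2-:6].c1ccc([C:7]#[CH:4])nc1>>C[C:1]1=[N:5][CH2:6][CH:4]=[C:7]1c1ccccn1`, C1-C7 forms and C6-C4 forms. This gives `CC1=NCC=C1c1ccccn1`, in which the carbons bearing the methyl group and the pyridine ring are bonded to each other.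

How long are the two new bonds at each transition state? How high is each barrier? How do the charges on the reacting atoms compare between the two saddle points? And how do the two products compare in energy? For what follows, by bond order is meant the Wiberg bond order in the IAO basis, by charge the IAO charge, at B3LYP-D3(BJ)/def2-SVP.

Take the path to `C[C:1]1=[N:5][CH2:6][C:7](c2ccccn2)=[CH:4]1` up to its saddle point: C6-C7 at the transition state of the substituted carbon at unsubstituted carbon path, 2.66 Å, is longer than C1-C4, 2.36 Å. The optimised saddle point on the path to `C[C:1]1=[N:5][CH2:6][CH:4]=[C:7]1c1ccccn1` has its own pair of distances: C1-C7 at the transition state of the substituted carbon at substituted carbon path, 2.49 Å, is shorter than C6-C4, 2.54 Å. As for position along the two paths, the transition state is early in both paths.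

Now the energies, for which the level is ωB97M-V/def2-TZVP//B3LYP-D3(BJ)/def2-SVP in the gas phase, the energies are given in electronic energy and a barrier is counted from the separated molecules, unless something else is named. Each path has its barrier: the barrier in electronic energy above the separated molecules at ωB97M-V/def2-TZVP//B3LYP-D3(BJ)/def2-SVP in the gas phase on the substituted carbon at substituted carbon path, 4.8 kcal/mol, and that on the substituted carbon at unsubstituted carbon path, 5.6 kcal/mol, are about the same. Written as a gap, the barrier in electronic energy above the separated molecules at ωB97M-V/def2-TZVP//B3LYP-D3(BJ)/def2-SVP in the gas phase of the substituted carbon at unsubstituted carbon path and that of the substituted carbon at substituted carbon path lie 0.8 kcal/mol apart, which counts as about the same. On the two paths side by side, the substituted carbon at substituted carbon path and the substituted carbon at unsubstituted carbon path lie too close to name a winner.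

What separates the two saddle points in charge? At the substituted end of the chain, the charge on C1 at the transition state of the substituted carbon at substituted carbon path, 0.08 e, is more positive than that at the transition state of the substituted carbon at unsubstituted carbon path, 0.05 e. At the methylene end, the charge on C6 at the transition state of the substituted carbon at substituted carbon path, -0.28 e, is more negative than that at the transition state of the substituted carbon at unsubstituted carbon path, -0.24 e. The alkyne carbons belong in the same comparison. The path to `C[C:1]1=[N:5][CH2:6][C:7](c2ccccn2)=[CH:4]1` shows -0.21 e on C4 at the transition state of the substituted carbon at unsubstituted carbon path and -0.07 e on C7. The path to `C[C:1]1=[N:5][CH2:6][CH:4]=[C:7]1c1ccccn1` shows -0.23 e on C4 at the transition state of the substituted carbon at substituted carbon path and -0.06 e on C7.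

Beyond the saddle points stand the two ring products, isomers of each other: the reaction energy in electronic energy between the separate, relaxed molecules of the two sides at ωB97M-V/def2-TZVP//B3LYP-D3(BJ)/def2-SVP in the gas phase on the substituted carbon at unsubstituted carbon path, -100.7 kcal/mol, is lower than that on the substituted carbon at substituted carbon path, -99.1 kcal/mol. A second pair of barriers stands beside the first: the barrier in electronic energy above the separated molecules at B3LYP-D3(BJ)/def2-SVP in the gas phase on the substituted carbon at substituted carbon path, 1.8 kcal/mol, and that on the substituted carbon at unsubstituted carbon path, 1.9 kcal/mol, are about the same.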